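The question is what the step `Cc1cc[c:9]([N:2]=[N+:8]=[N-:3])[n:5]c1>>Cc1cc[c:9]2[n:2][n:8][n:3][n:5]2c1` changes among its labelled atoms and what the calculation then leaves for a further step of its class. An azide group, the chain N2, N8, N3 with N3 at its free end, is bonded through N2 to C9 of a pyridine ring, and the ring nitrogen N5 is the direct neighbour of C9. The ring's one methyl group stands on a carbon two bonds from N5, with one ring carbon between them. As drawn, from left to right, this step is an azide-tetrazole ring closure. The reactant carries a formal positive charge on N8 and a formal negative charge on N3. N5 has two ring neighbours, C9 and a carbon with a hydrogen on it. The product is a fused bicycle and an isomer of the reactant: a five-membered ring of C9, N2, N8, N3 and N5 shares C9 and N5 with the six-membered ring, and four of its five atoms are nitrogen. The one new bond is N5-N3, and it closes that ring. As drawn, no bond breaks. The product is drawn with no formal charges. C9-N2, a single bond in the reactant, gains double-bond character. N8-N3 is drawn double in the reactant and stands in the new ring in the product. One set of geometries, optimised at B3LYP-D3(BJ)/def2-SVP, serves both levels; by reaction energy is meant the difference between the reactant and the product, each at its lowest located minimum; electronic energies in the gas phase are used throughout. This step's reaction energy is 1.5 kcal/mol at B3LYP/def2-SVP and 0.7 kcal/mol at B3LYP-D3(BJ)/def2-SVP; the shift is -0.8 kcal/mol. In this class, with 401 steps counted, shifts run from -1.2 kcal/mol to -0.3 kcal/mol in eight cases of ten, with a median of -0.8 kcal/mol; this step, one of those counted, lies inside that span. For a further step in this class, the estimate of the reaction energy at B3LYP-D3(BJ)/def2-SVP is the value at B3LYP/def2-SVP less 0.8 kcal/mol; 0.5 kcal/mol is the margin, as far as that span reaches from the median; it is the shift's spread that the margin measures: how near either level comes to the true value is another matter. Worked on this step, 1.5 kcal/mol less 0.8 kcal/mol makes 0.7 kcal/mol: the value at B3LYP-D3(BJ)/def2-SVP, to the tenth. For steps of this kind the more reliable ωB97M-V/def2-TZVP puts the reaction energy about 6 kcal/mol lower than B3LYP-D3(BJ)/def2-SVP does, which would make it about -5 kcal/mol for this step. In electronic energy the step is therefore downhill, not uphill.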